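`FC(F)(F)c1ccc([C@@H:8]([O:9][CH:4]=[CH2:6])[CH:2]=[CH2:7])cc1`

A: C8 carries three groups: a benzene ring with a trifluoromethyl group in the para position, the oxygen O9, and the vinyl carbon C2, whose terminal partner is C7. O9 also holds C4, which is doubly bonded to the terminal carbon C6. The step as drawn is `FC(F)(F)c1ccc([C@@H:8]([O:9][CH:4]=[CH2:6])[CH:2]=[CH2:7])cc1>>FC(F)(F)c1ccc(/[CH:8]=[CH:2]/[CH2:7][CH2:6][CH:4]=[O:9])cc1`. The step drawn here, read from left to right, is a Claisen-type [3,3]-sigmatropic rearrangement of an allyl vinyl or allyl aryl ether, sulfide or amine.

B: Which bonds change?

A: C6-C7 forms and O9-C8 breaks. C4-O9 rises to a double bond and C8-C2 rises to a double bond. C6-C4 drops to a single bond and C2-C7 drops to a single bond. At the saddle point the reacting atoms form a ring of six atoms, a chair.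

B: What would one forecast from the structures alone?

A: The forecaster reasoned that the aryl ring on C8 would stabilise positive character building there as O9-C8 breaks. It thought the trifluoromethyl group would blunt that help. Conjugation developing toward the product was expected to assist too, and the forecaster concluded that the barrier would lie below that of the parent allyl vinyl ether. For the reaction energy, the forecaster judged that exchanging a carbon-oxygen single bond and a carbon-carbon double bond for a carbonyl and a carbon-carbon single bond would run downhill. Conjugation of the new double bond with the ring should add to that, and the forecaster expected a step more downhill than the parent system.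

B: How high is the barrier in the calculation?

A: For the count, what follows is electronic energy at ωB97M-V/def2-TZVP on geometries from B3LYP-D3(BJ)/def2-SVP in the gas phase, with each barrier counted from the reactant at its lowest located minimum, wherever nothing else is named. The calculation arrives at a barrier of 30.5 kcal/mol at ωB97M-V/def2-TZVP//B3LYP-D3(BJ)/def2-SVP in the gas phase, in electronic energy, above the reactant at its lowest located minimum. The blind forecast of 24.0 kcal/mol for the barrier in electronic energy above the reactant at its lowest located minimum at ωB97M-V/def2-TZVP//B3LYP-D3(BJ)/def2-SVP in the gas phase lies 6.5 kcal/mol under the calculated value.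

B: From where else can the count start?

A: The path has a reactant end of its own. There the calculation has a barrier of 29.0 kcal/mol at ωB97M-V/def2-TZVP//B3LYP-D3(BJ)/def2-SVP in the gas phase, in electronic energy, above the minimum at the reactant end of the path.

B: And other levels on the same structures?

A: On the geometries optimised at B3LYP-D3(BJ)/def2-SVP, the saddle point's and those of the minima on both sides, the barrier in electronic energy above the reactant at its lowest located minimum in the gas phase comes to 24.6 kcal/mol at B3LYP-D3(BJ)/def2-SVP, 22.3 kcal/mol at B3LYP-D3(BJ)/def2-TZVP, 31.2 kcal/mol at M06-2X/6-311+G(d,p), 29.7 kcal/mol at ωB97X-D/6-311+G(d,p) and 30.5 kcal/mol at ωB97M-V/def2-TZVP.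

B: Measured against the geometry's own level, with the functional kept?

A: From B3LYP-D3(BJ)/def2-SVP to B3LYP-D3(BJ)/def2-TZVP//B3LYP-D3(BJ)/def2-SVP the barrier, counted from the reactant at its lowest located minimum, falls by 2.3 kcal/mol; both barriers are in electronic energy in the gas phase.

B: And with the functional changed?

A: From B3LYP-D3(BJ)/def2-SVP to M06-2X/6-311+G(d,p)//B3LYP-D3(BJ)/def2-SVP the barrier, counted from the reactant at its lowest located minimum, rises by 6.6 kcal/mol; both barriers are in electronic energy in the gas phase. Beside that, from B3LYP-D3(BJ)/def2-SVP to ωB97X-D/6-311+G(d,p)//B3LYP-D3(BJ)/def2-SVP the barrier, counted from the reactant at its lowest located minimum, rises by 5.1 kcal/mol; both barriers are in electronic energy in the gas phase.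

B: Where does the step lead?

A: The step shows a -20.0 kcal/mol reaction energy at ωB97M-V/def2-TZVP//B3LYP-D3(BJ)/def2-SVP in the gas phase, in electronic energy, between the minima at the two ends of the path. The calculation also has a -19.7 kcal/mol reaction energy at ωB97M-V/def2-TZVP//B3LYP-D3(BJ)/def2-SVP in the gas phase, in electronic energy, between the reactant and the product, each at its lowest located minimum. The geometry's level gives a -21.4 kcal/mol reaction energy at B3LYP-D3(BJ)/def2-SVP in the gas phase, in electronic energy, between the minima at the two ends of the path. Concerning the reaction energy, the blind forecast of -22.0 kcal/mol for the reaction energy in electronic energy between the reactant and the product, each at its lowest located minimum at ωB97M-V/def2-TZVP//B3LYP-D3(BJ)/def2-SVP in the gas phase lies 2.3 kcal/mol under the calculated value.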